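`CO[c:3]1o[cH:4][cH:1][cH:9]1.C[N:7]=[O:2]>>CO[C@@:3]12O[C@@H:4]([CH:1]=[CH:9]1)[O:2][N:7]2C`

`CC[c:3]1o[cH:4][cH:1][cH:9]1.C[N:7]=[O:2]>>CC[C@@:3]12O[C@@H:4]([CH:1]=[CH:9]1)[O:2][N:7]2C`

As drawn, from left to right, either reaction is a hetero-Diels-Alder reaction of a diene with a heterodienophile.

One change separates the two structures: the group on C3 is a methoxy group in the methoxy member and an ethyl group in the ethyl member. Everything else is shared. The diene is a furan ring substituted at C3, one of the two carbons next to the ring oxygen; the other such carbon is C4, which carries a hydrogen, and the carbon path runs C3, C9, C1, C4. The heterodienophile in both is nitrosomethane, with a methyl group on N7 and a double bond between N7 and O2. Two bonds form, C3-N7 and C4-O2, joining the ends of the diene to the nitrogen and oxygen of the partner. No bond breaks as drawn. C3-C9 and C1-C4 drop to single bonds, C9-C1 rises to a double bond, and N7-O2 drops to a single bond. The changed group sits directly on C3, an atom that gains a bond. Each product is a bridged bicycle: a six-membered ring of C3, C9, C1, C4, O2 and N7, with the old furan oxygen as a one-atom bridge between C3 and C4.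

The numbers compared are electronic energies in the gas phase; a barrier means, for both members, the height above the separated molecules; two barriers that lie 1.0 kcal/mol or less apart count as too close to call; each structure is the one optimised at B3LYP-D3(BJ)/def2-SVP, whatever the level of its energy.

At B3LYP-D3(BJ)/def2-SVP, the methoxy member has a barrier of 7.1 kcal/mol and the ethyl member one of 11.7 kcal/mol; between the two lies a gap of 4.6 kcal/mol, the methoxy member being the lower.

At B3LYP-D3(BJ)/def2-TZVP the calculation gives 11.6 kcal/mol for the methoxy member and 16.0 kcal/mol for the ethyl member, a gap of 4.4 kcal/mol with the methoxy member as the lower.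

With the change of level the methoxy member's barrier moves by +4.5 kcal/mol and the ethyl member's by +4.3 kcal/mol; the ethyl member's barrier less the methoxy member's makes a gap of +4.6 kcal/mol before the change and of +4.4 kcal/mol after, a move of 0.2 kcal/mol.

Over 509 counted pairs, made of 516 reactions of this class, the sizes of the moves have these medians: 3.8 kcal/mol for a barrier, 0.3 kcal/mol for a gap; for eight of ten gaps the move is 0.9 kcal/mol or less; 357 of the pairs have a gap that is called at B3LYP-D3(BJ)/def2-SVP: at B3LYP-D3(BJ)/def2-TZVP the order is kept in 334 of these, turned round in 1 and too close to call in 22; the count holds this pair too.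

Should a further pair of this class come up, the gap at B3LYP-D3(BJ)/def2-SVP stands for the gap at B3LYP-D3(BJ)/def2-TZVP, give or take 0.9 kcal/mol in eight cases of ten; the barriers themselves move at least twice as far: 3.8 kcal/mol in the median against 0.3 kcal/mol; the 0.9 kcal/mol comes from the spread of the gaps' moves and holds nothing of the error of either level.

Worked on this pair: a move of 0.2 kcal/mol, within the 0.9 kcal/mol that eight of ten keep; the pair's order holds: the methoxy member has the lower barrier at B3LYP-D3(BJ)/def2-SVP and at B3LYP-D3(BJ)/def2-TZVP.

How often such an estimate holds was counted on some computed cases of the class; for further cases it may hold less often.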